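In `C[B:2](C)[O:9][C:3](CC#N)=[CH2:5].[CH2:7]=[O:6]>>C[B:2](C)[O:6][CH2:7][CH2:5][C:3](CC#N)=[O:9]`, C5-C7 forms, B2-O6 forms and O9-B2 breaks. As drawn, from left to right, this step is an aldol addition of a boron enolate to an aldehyde over a ring of six in which boron passes from the enolate's oxygen to the aldehyde's. The enolate, `[CH2:5]=[C:3](CC#N)[O:9][B:2](C)C`, is a neutral boron compound in which B2 carries two methyl groups and is bonded through O9 to C3. C3 is doubly bonded to C5, a methylene end, and also bears a cyanomethyl group, a methylene carrying the cyano group. The aldehyde, `[CH2:7]=[O:6]`, is formaldehyde: C7 carries two hydrogens and is doubly bonded to O6. These two molecules give a single neutral product, `C[B:2](C)[O:6][CH2:7][CH2:5][C:3](=[O:9])CC#N`, which is an open chain. At one end of that chain stands the dimethylboron group on O6. O6 is bonded to C7, C7 to C5, and C5 to C3, which is now a ketone carbon bearing O9 and the cyanomethyl group. From the left side of the drawing to the right, C3-O9 rises to a double bond, C5-C3 drops to a single bond, and O6-C7 drops to a single bond. Electronic energies in the gas phase are used throughout; by reaction energy is meant the difference between the separate, relaxed molecules of the two sides; the two levels differ in how the energy is computed, not in the structures: the geometries are those of B3LYP-D3(BJ)/def2-SVP. The reaction energy of this step is -36.2 kcal/mol at B3LYP-D3(BJ)/def2-SVP, -31.7 kcal/mol at B3LYP-D3(BJ)/def2-TZVP, a shift of +4.5 kcal/mol. Over 54 counted steps of this class, the same change of level shifts the reaction energy by +4.9 kcal/mol in the median, by +3.9 kcal/mol to +5.6 kcal/mol in eight of ten; this step, one of those counted, lies inside that span. On a further step of the class, add 4.9 kcal/mol to its reaction energy at B3LYP-D3(BJ)/def2-SVP to estimate the one at B3LYP-D3(BJ)/def2-TZVP, give or take 1.0 kcal/mol, as far as that span reaches from the median; it is the shift's spread that the margin measures: how near either level comes to the true value is another matter. Worked on this step, -36.2 kcal/mol plus 4.9 kcal/mol makes -31.3 kcal/mol; at B3LYP-D3(BJ)/def2-TZVP the calculation gives -31.7 kcal/mol; the two values lie 0.4 kcal/mol apart, inside the margin.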